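`O=[c:7]1[o:2][c:4](-c2ccc(Cl)cc2)[n:1][s:8]1>>O=[C:7]=[O:2].Clc1ccc([C:4]#[N+:1][S-:8])cc1`

`O=[c:7]1[o:2][c:4](-c2ncco2)[n:1][s:8]1>>O=[C:7]=[O:2].c1coc([C:4]#[N+:1][S-:8])n1`

Each of the two reactions drawn here, read from left to right, is a loss of carbon dioxide from a 1,3,4-oxathiazol-2-one to a nitrile sulfide.

What stays the same in both reactions is a five-membered ring of two carbons, one oxygen, one nitrogen and one sulfur. Around this ring, C7 carries an exocyclic carbonyl oxygen and is bonded to O2 and S8; O2 is bonded to C4, C4 to N1, and N1 to S8. Two ring bonds break, C4-O2 and S8-C7, and no new bond is drawn between ring atoms. C7-O2 rises to a double bond, and C4-N1 becomes the triple bond of the product. The group that changes stands on C4, an atom that loses a bond. In the 4-chlorophenyl member, C4 carries a benzene ring with chlorine para to the point of attachment. In the oxazol-2-yl member, C4 carries an oxazole ring, attached through the carbon that lies between its ring oxygen and its ring nitrogen. Each reaction gives two products. C7, O2 and the carbonyl oxygen leave as carbon dioxide. The other product is the nitrile sulfide, a chain of C4, N1 and S8 with a formal positive charge on N1 and a formal negative charge on S8; the group of each member stays on C4.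

All barriers here come from one level, B3LYP-D3(BJ)/def2-SVP, in the gas phase; either member's barrier starts from the reactant at its lowest located minimum; at 1.0 kcal/mol or less a gap counts as too close to call; no structure is optimised anew for the other kind of energy: geometries and harmonic frequencies are those of B3LYP-D3(BJ)/def2-SVP; a zero-point-corrected energy holds the electronic energy and the zero-point energy of the harmonic vibrations. The 4-chlorophenyl member's barrier stands at 34.2 kcal/mol and the oxazol-2-yl member's at 37.2 kcal/mol in electronic energy: the two lie 3.0 kcal/mol apart, and the 4-chlorophenyl member has the lower barrier. In the zero-point-corrected energy, the 4-chlorophenyl member has a barrier of 32.2 kcal/mol and the oxazol-2-yl member one of 35.0 kcal/mol; the 4-chlorophenyl member's is the lower by 2.8 kcal/mol. With the change of the kind of energy the 4-chlorophenyl member's barrier moves by -2.0 kcal/mol and the oxazol-2-yl member's by -2.2 kcal/mol; the gap, the oxazol-2-yl member's barrier less the 4-chlorophenyl member's, goes from +3.0 kcal/mol to +2.8 kcal/mol: a move of 0.2 kcal/mol. Taking the counted pairs of the class together, 189 pairs of 157 reactions, barriers move by 2.1 kcal/mol in the median, gaps by 0.1 kcal/mol, each taken without its sign; in eight of ten pairs the gap moves by 0.1 kcal/mol at most; of the 73 pairs whose gap is called in electronic energy, the order in the zero-point-corrected energy is the same in 69, the reverse in none and too close to call in 4; this pair is among those counted. For a further pair of this class, the gap in electronic energy carries over to the zero-point-corrected energy as it is, within 0.1 kcal/mol in eight cases of ten; a single barrier is another matter: its median move, 2.1 kcal/mol, is at least twice the gap's, 0.1 kcal/mol; these numbers are on the change of the kind of energy alone, not on how true the harmonic treatment is. With 0.2 kcal/mol, the move of this pair's gap lies beyond the allowance of 0.1 kcal/mol; the order of the two holds, with the 4-chlorophenyl member the lower in electronic energy as in the zero-point-corrected energy.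

How often such an estimate holds was counted on some computed cases of the class; for further cases it may hold less often.

Outside that comparison, on the same geometries, the more reliable ωB97M-V/def2-TZVP gives electronic barriers of 42.0 kcal/mol for the 4-chlorophenyl member and 45.7 kcal/mol for the oxazol-2-yl member.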